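`C[C:1]([CH:9]=[CH2:7])=[CH2:5].C/[N:4]=[CH:6]/C1OCCO1`

Before any numbers, I look at the drawing. The diene is `[CH2:7]=[CH:9][C:1](=[CH2:5])C`, with a methyl group on C1. The partner is an imine with a methyl group on N4, and the group on C6 is the one thing that changes. In one member C6 carries a 1,3-dioxolan-2-yl group, a saturated ring of five atoms whose carbon attached to C6 bears two oxygens, as in `C/[N:4]=[CH:6]/C1OCCO1`. In the other member C6 carries an ethyl group, as in `CC/C=N/C`. The 1,3-dioxolan-2-yl reaction is drawn as `C[C:1]([CH:9]=[CH2:7])=[CH2:5].C/[N:4]=[CH:6]/C1OCCO1>>C[C:1]1=[CH:9][CH2:7][C@H:6](C2OCCO2)[N:4](C)[CH2:5]1`. C7-C6 forms and C5-N4 forms, and a ring of six atoms closes. The changed group stands directly on C6, an atom that gains a bond.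

The forecaster reasoned that the diene would supply electrons and the imine would take them up, so the barrier should fall as C6 grows more electrophilic. It reasoned that an ethyl group would be a weak donor and would leave the imine a sluggish partner. The forecaster argued that the two ring oxygens would pull electron density from C6 and would lower the imine's empty orbital. The forecaster reasoned that these oxygens would not push density back, since neither would be attached to C6 directly. The forecaster expected the 1,3-dioxolan-2-yl member to have the lower barrier, and it guessed at the size of the gap as well.

Here the level is ωB97M-V/def2-TZVP//B3LYP-D3(BJ)/def2-SVP in the gas phase, energies are told in electronic energy and a barrier is measured from the separated molecules, save where something else is named. The blind forecast that the 1,3-dioxolan-2-yl member would have the lower barrier holds: the barrier in electronic energy above the separated molecules at ωB97M-V/def2-TZVP//B3LYP-D3(BJ)/def2-SVP in the gas phase for the ethyl member, 26.4 kcal/mol, is higher than that for the 1,3-dioxolan-2-yl member, 22.8 kcal/mol. As for the size of the gap, the blind forecast of 2.5 kcal/mol for the gap by which the 1,3-dioxolan-2-yl member would lie below the other, both barriers taken in electronic energy above the separated molecules at ωB97M-V/def2-TZVP//B3LYP-D3(BJ)/def2-SVP in the gas phase, came out 1.1 kcal/mol too small, which counts as a hit. Between the two members, the barrier in electronic energy above the separated molecules at ωB97M-V/def2-TZVP//B3LYP-D3(BJ)/def2-SVP in the gas phase of the ethyl member lies 3.6 kcal/mol above that of the 1,3-dioxolan-2-yl member. The optimised structures come with a second pair of barriers, and the barrier in electronic energy above the separated molecules at B3LYP-D3(BJ)/def2-SVP in the gas phase for the ethyl member, 20.5 kcal/mol, is higher than that for the 1,3-dioxolan-2-yl member, 14.5 kcal/mol.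

Now to the saddle points, one member beside the other. The changed group stands on C6. The bond to ask about is the new one at that atom. C7-C6 at the transition state of the ethyl member, 2.31 Å, is longer than that bond at the transition state of the 1,3-dioxolan-2-yl member, 2.24 Å. At the nitrogen end of the imine, C5-N4 at the transition state of the 1,3-dioxolan-2-yl member, 2.06 Å, is longer than that bond at the transition state of the ethyl member, 1.99 Å. Bond orders are Wiberg bond orders in the IAO basis, at B3LYP-D3(BJ)/def2-SVP. How far have the two new bonds come? The mean share of their change in bond order that the two forming bonds have made at the transition state of the 1,3-dioxolan-2-yl member, 38%, and that at the transition state of the ethyl member, 40%, are about the same. The transition state is early in both members. How evenly do the two bonds change? The synchronicity at the transition state of the 1,3-dioxolan-2-yl member, 0.93, is larger than that at the transition state of the ethyl member, 0.85. At the end of the step, with the new ring closed, the reaction energy in electronic energy between the separate, relaxed molecules of the two sides at ωB97M-V/def2-TZVP//B3LYP-D3(BJ)/def2-SVP in the gas phase for the ethyl member, -32.4 kcal/mol, is higher than that for the 1,3-dioxolan-2-yl member, -35.1 kcal/mol.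

Does the C7-C6 distance at the transition state go along with the barrier in this pair?

In this pair the lower barrier in electronic energy above the separated molecules at ωB97M-V/def2-TZVP//B3LYP-D3(BJ)/def2-SVP in the gas phase goes with the shorter C7-C6 distance at the transition state.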